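`O=[C:4]=[C:3](F)F.CC(C)(Cl)[C:5]#[CH:7]`

Two new bonds have to be made, C3-C7 and C4-C5, in `O=[C:4]=[C:3](F)F.CC(C)(Cl)[C:5]#[CH:7]>>CC(C)(Cl)[C:5]1=[CH:7][C:3](F)(F)[C:4]1=O`. C3 carries the two fluorines, C4 carries the oxygen, C5 carries the carbon with the chlorine and the two methyl groups, and C7 carries its hydrogen. In the same step C3-C4 drops to a single bond and C5-C7 drops to a double bond. The product holds a four-membered ring.

As drawn, from left to right, this step is a [2+2] cycloaddition of a ketene with an alkyne to a cyclobutenone.

A sceptic wants several things settled before accepting any figure for this step. How high is the saddle point? In what kind of energy is that height counted? Does one saddle point have one barrier, or several? How far does the figure move when the kind of energy changes?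

The first need is a convention: the level is ωB97M-V/def2-TZVP//B3LYP-D3(BJ)/def2-SVP in the gas phase, the energies are given in electronic energy and a barrier is counted from the separated molecules, unless something else is named. On that footing the step carries a 7.4 kcal/mol barrier at ωB97M-V/def2-TZVP//B3LYP-D3(BJ)/def2-SVP in the gas phase, in electronic energy, above the separated molecules.

Is the bare electronic figure enough? The vibrations of the molecules have to be asked about next. Zero-point energy is the energy of vibration that a molecule keeps even in its lowest vibrational state. With that term included, the step shows a 7.9 kcal/mol barrier at ωB97M-V/def2-TZVP//B3LYP-D3(BJ)/def2-SVP in the gas phase, in electronic energy with zero-point energy, above the separated molecules. Seen as a shift, at B3LYP-D3(BJ)/def2-SVP in the gas phase, electronic energy with zero-point energy in place of electronic energy moves the barrier, counted from the separated molecules, by 0.5 kcal/mol: the two values count as about the same.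

What about enthalpy? The saddle point then stands for a 7.5 kcal/mol barrier at ωB97M-V/def2-TZVP//B3LYP-D3(BJ)/def2-SVP in the gas phase, in enthalpy, above the separated molecules.

What does free energy do to the figure? The harmonic treatment arrives at a 19.8 kcal/mol barrier at ωB97M-V/def2-TZVP//B3LYP-D3(BJ)/def2-SVP in the gas phase, in free energy (harmonic, 1 atm), above the separated molecules. Seen as a shift, at B3LYP-D3(BJ)/def2-SVP in the gas phase, free energy (harmonic, 1 atm) in place of electronic energy raises the barrier, counted from the separated molecules, by 12.4 kcal/mol.

How much hangs on the treatment of the low modes? With low modes after Grimme, the same saddle point has a 20.8 kcal/mol barrier at ωB97M-V/def2-TZVP//B3LYP-D3(BJ)/def2-SVP in the gas phase, in free energy (low modes after Grimme, 1 atm), above the separated molecules.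

Which standard state is meant also has to be known. Moved to the molar standard state, the harmonic treatment yields a 17.9 kcal/mol barrier at ωB97M-V/def2-TZVP//B3LYP-D3(BJ)/def2-SVP in the gas phase, in free energy (harmonic, 1 M), above the separated molecules. With low modes after Grimme and the molar standard state, the figure is an 18.9 kcal/mol barrier at ωB97M-V/def2-TZVP//B3LYP-D3(BJ)/def2-SVP in the gas phase, in free energy (low modes after Grimme, 1 M), above the separated molecules.

One question remains: where does the step lead once the saddle point is passed?

The calculation finds a -71.1 kcal/mol reaction energy at B3LYP-D3(BJ)/def2-SVP in the gas phase, in electronic energy, between the minima at the two ends of the path. The step ends with a -73.2 kcal/mol reaction energy at ωB97M-V/def2-TZVP//B3LYP-D3(BJ)/def2-SVP in the gas phase, in electronic energy, between the minima at the two ends of the path.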